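Two bonds have to be made in `CC(=O)[N-:2][N+:7](C)=[CH2:9].c1coc([C:4]#[CH:5])n1>>CC(=O)[N:2]1[N:7](C)[CH2:9][C:4](c2ncco2)=[CH:5]1`: C9-C4 and N2-C5. As drawn, C9-N7 drops to a single bond, and C4-C5 goes from a triple bond to a double bond.

The step drawn here, read from left to right, is a 1,3-dipolar cycloaddition of an azomethine imine to an alkyne.

Take the two starting materials one at a time. One is `[CH2:9]=[N+:7](C)[N-:2]C(C)=O`. Its N2 carries the acetyl group and the negative charge, and N7 carries a methyl group and the positive charge. N7 is also double-bonded to C9, a methylene end with two hydrogens. N2 and N7 are joined by a single bond, and that link stays in place through the whole change. The other is `[CH:5]#[C:4]c1ncco1`, a terminal alkyne. C4 is attached to the oxazole ring, at the ring carbon between oxygen and nitrogen, and C5 is the end carbon with its one hydrogen.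

The product is `CC(=O)[N:2]1[CH:5]=[C:4](c2ncco2)[CH2:9][N:7]1C`. It has a five-membered ring, and the formal charges of the starting material are gone. In that ring, N2 keeps the acetyl group and N7 keeps the methyl group, C9 is now a methylene group between N7 and C4, and the oxazole ring stands on C4. C4 and C5 carry the remaining double bond.

Two conventions come in here. Unless something else is named, an energy here is an electronic energy at B3LYP-D3(BJ)/def2-SVP in the gas phase and a barrier is counted from the complex of the two partners. By bond order is meant the Wiberg bond order in the IAO basis. The path has a single stage.

To follow the path, keep an eye on two pairs of atoms: C9 with C4, and N2 with C5. In the calculation, the point at 3% of the stretch of the path in which the bonds change has an electronic energy at B3LYP-D3(BJ)/def2-SVP in the gas phase of 4.6 kcal/mol above the complex of the two partners, with 2.81 Å for C9-C4 (bond order 0.05), 2.54 Å for N2-C5 (0.08).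

What does it cost to get over the top? The calculation finds a barrier of 8.0 kcal/mol at B3LYP-D3(BJ)/def2-SVP in the gas phase, in electronic energy, above the complex of the two partners. Alongside it stands a barrier of 11.5 kcal/mol at ωB97M-V/def2-TZVP//B3LYP-D3(BJ)/def2-SVP in the gas phase, in electronic energy, above the complex of the two partners.

Where on the path is that top? The transition state lies at 38% of the stretch of the path in which the bonds change.

And how much of the bond change has happened there? The two forming bonds have made 23% of their change in bond order at the transition state, on average: by that measure (under 40% early, over 60% late) it is early; where it lies on the way, in per cent of the stretch, is another measure.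

Past the top, the same atoms are the ones to watch: C9 with C4, N2 with C5. Next, the point at 50% of the stretch of the path in which the bonds change has an electronic energy at B3LYP-D3(BJ)/def2-SVP in the gas phase of 6.2 kcal/mol above the complex of the two partners, with 2.16 Å for C9-C4 (bond order 0.40), 2.10 Å for N2-C5 (0.42). From the point at 50% of that stretch the energy has 70.5 kcal/mol yet to fall to the minimum at the product end of the path. The calculation gives a reaction energy of -64.3 kcal/mol at B3LYP-D3(BJ)/def2-SVP in the gas phase, in electronic energy, between the minima at the two ends of the path.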